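The reaction as drawn, `Br[C:8]#[N+:7][O-:4].CC(=O)O[C:6]1=[CH:9]CCCC1>>CC(=O)O[C@:6]12CCCC[C@H:9]1[C:8](Br)=[N:7][O:4]2`, places a bromine on C8 and the oxygen of an acetate ester on C6. C8 is triply bonded to N7, which carries the positive formal charge, and N7 bears O4, which carries the negative one. C6 is doubly bonded to C9, and C9 bears one hydrogen; the other four atoms of that six-membered carbon ring are methylene groups. On the three-atom chain, C8 carries the bromine at one terminus and O4 has no substituent at the other; on the double bond, C6 carries the ester oxygen and C9 the hydrogen.

The product shows how these termini are paired. Two bonds form, C8-C9 and O4-C6, and a new ring of five atoms closes through C8, N7, O4, C6 and C9, fused to the carbon ring along C6-C9. C9-C6 drops to a single bond. C8-N7 is drawn as a double bond on the product side, the bromine stays on C8, and the ester group stays on C6. The drawing also marks C6 and C9 as stereocentres in the product. The step drawn here, read from left to right, is a 1,3-dipolar cycloaddition of a nitrile oxide to an alkene.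

What the drawing leaves open concerns the path itself, and the discussion keeps to the one calculated path for this step. Here the level is B3LYP-D3(BJ)/def2-SVP in the gas phase, energies are told in electronic energy and a barrier is measured from the complex of the two partners, save where something else is named. The charges are IAO charges and the bond orders are of Wiberg's kind, in the IAO basis.

The distances to watch are C8-C9 and O4-C6. 2% of the way along the stretch of the path in which the bonds change, the electronic energy at B3LYP-D3(BJ)/def2-SVP in the gas phase lies 9.7 kcal/mol above the complex of the two partners; C8-C9 measures 2.52 Å (bond order 0.06), O4-C6 measures 2.64 Å (0.04).

Where does the transition state lie? The transition state is reached at 23% of the stretch of the path in which the bonds change. How high does it stand? The calculation gives a 14.1 kcal/mol barrier in electronic energy above the complex of the two partners at B3LYP-D3(BJ)/def2-SVP in the gas phase. Beside it stands a 17.3 kcal/mol barrier in electronic energy above the complex of the two partners at ωB97M-V/def2-TZVP//B3LYP-D3(BJ)/def2-SVP in the gas phase. How far have the two forming bonds come at that point? At the transition state the two forming bonds stand, on average, at 22% of their change in bond order; under 40% counts as early and over 60% as late, so it is early; the per cent of the stretch measures something else, the place on the way.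

Do C8-C9 and O4-C6 change together or one after the other? Along the path C8-C9 changes before O4-C6. For the two new bonds separately, C8-C9 has made half of its change by 37% of the stretch of the path in which the bonds change, and O4-C6 has made half of its change by 58% of that stretch. The path runs in one stage.

Attention returns to the atoms C8, C9, O4 and C6. 98% of the way along the stretch of the path in which the bonds change, the electronic energy at B3LYP-D3(BJ)/def2-SVP in the gas phase lies 36.4 kcal/mol below the complex of the two partners; C8-C9 measures 1.54 Å (bond order 0.98), O4-C6 measures 1.57 Å (0.84). The point at 98% of that stretch is not the path's end: its energy stands 7.8 kcal/mol above the minimum at the product end of the path. The calculation finds a reaction energy that comes to -44.2 kcal/mol in electronic energy between the minima at the two ends of the path at B3LYP-D3(BJ)/def2-SVP in the gas phase. This step's reaction energy is better taken from ωB97M-V/def2-TZVP, which on the same geometries gives -54.9 kcal/mol.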